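What sits on the reacting atoms? In the diene `[CH2:7]=[CH:6]/[CH:3]=[CH:8]/Cl` the chlorine stands on C8, at one end of the four-carbon chain C8, C3, C6, C7, and C7 is a plain methylene end. In the other molecule, `CC(=O)/[CH:1]=[CH:5]/C(F)(F)F`, C1 bears the acetyl group and C5 bears the trifluoromethyl group.

Which bonds must change? C7-C5 forms and C8-C1 forms, so a ring closes. C6-C3 rises to a double bond. C7-C6 drops to a single bond, C3-C8 drops to a single bond, and C5-C1 drops to a single bond. The result is `CC(=O)[C@@H]1[C@H](Cl)C=CC[C@H]1C(F)(F)F`, a cyclohexene whose acetyl, chlorine and trifluoromethyl groups stand on three neighbouring ring carbons. At the transition state the reacting atoms form a ring of six atoms, and its shape is endo, with the acetyl carbonyl group s-cis to the reacting C5-C1 double bond.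

How high would one place the barrier from the structures alone? The forecaster reasoned that the acetyl and trifluoromethyl groups both pull electron density from the alkene and bring down its empty orbital. The barrier should therefore lie under that of a diene and alkene pair without substituents. The forecaster thought that the chlorine would change the diene's reactivity only slightly.

And the reaction energy? The forecaster reasoned that two pi bonds are exchanged for two sigma bonds, so that energy should be released. It expected the three neighbouring groups of the product and the enone's lost conjugation to take some of that release away.

A number needs its convention: the level is ωB97M-V/def2-TZVP//B3LYP-D3(BJ)/def2-SVP in the gas phase and the energies are given in electronic energy, unless something else is named; a barrier is counted from the separated molecules.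

What does this saddle point cost? The calculation finds a barrier of 12.9 kcal/mol in electronic energy above the separated molecules at ωB97M-V/def2-TZVP//B3LYP-D3(BJ)/def2-SVP in the gas phase. On the height of the climb, the blind forecast of 17.0 kcal/mol for the barrier in electronic energy above the separated molecules at ωB97M-V/def2-TZVP//B3LYP-D3(BJ)/def2-SVP in the gas phase lies 4.1 kcal/mol over the calculated value.

What does the product side give? The blind forecast of -36.0 kcal/mol for the reaction energy in electronic energy between the separate, relaxed molecules of the two sides at ωB97M-V/def2-TZVP//B3LYP-D3(BJ)/def2-SVP in the gas phase lies 10.9 kcal/mol over the calculated value.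

What do other levels make of the same geometries? With the saddle point and the minima on both sides kept as optimised at B3LYP-D3(BJ)/def2-SVP, the barrier in electronic energy above the separated molecules in the gas phase comes to 4.6 kcal/mol at B3LYP-D3(BJ)/def2-SVP, 10.6 kcal/mol at B3LYP-D3(BJ)/def2-TZVP, 9.3 kcal/mol at ωB97X-D/def2-SVP, 14.8 kcal/mol at ωB97X-D/def2-TZVP and 12.9 kcal/mol at ωB97M-V/def2-TZVP. Taken one by one against the geometry's own level, set against B3LYP-D3(BJ)/def2-SVP, B3LYP-D3(BJ)/def2-TZVP//B3LYP-D3(BJ)/def2-SVP raises the barrier, counted from the separated molecules, by 6.0 kcal/mol, both in electronic energy in the gas phase. With the other functional, set against B3LYP-D3(BJ)/def2-SVP, ωB97X-D/def2-SVP//B3LYP-D3(BJ)/def2-SVP raises the barrier, counted from the separated molecules, by 4.8 kcal/mol, both in electronic energy in the gas phase. Finally among the levels, set against B3LYP-D3(BJ)/def2-SVP, ωB97X-D/def2-TZVP//B3LYP-D3(BJ)/def2-SVP raises the barrier, counted from the separated molecules, by 10.3 kcal/mol, both in electronic energy in the gas phase.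

What does a surrounding medium do? For toluene, going from the gas phase to a conductor-like polarizable continuum model of toluene at B3LYP-D3(BJ)/def2-SVP, in electronic energy, moves the barrier, counted from the separated molecules, by 0.8 kcal/mol, which counts as about the same, while going from the gas phase to the SMD (solvation model based on density) continuum model of toluene at B3LYP-D3(BJ)/def2-SVP, in electronic energy, raises the barrier, counted from the separated molecules, by 1.3 kcal/mol. For acetonitrile, going from the gas phase to a conductor-like polarizable continuum model of acetonitrile at B3LYP-D3(BJ)/def2-SVP, in electronic energy, raises the barrier, counted from the separated molecules, by 1.4 kcal/mol, and going from the gas phase to the SMD (solvation model based on density) continuum model of acetonitrile at B3LYP-D3(BJ)/def2-SVP, in electronic energy, raises the barrier, counted from the separated molecules, by 1.5 kcal/mol.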